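`CC1(C)N[C@H:4]1[C:9]#[N:8]`

You have to make C4-N8 and break C4-C9, and here is the reaction that asks for it: `CC1(C)N[C@H:4]1[C:9]#[N:8]>>CC1(C)N[C@H:4]1[N+:8]#[C-:9]`. What changes in this step is this: a carbon-nitrogen bond forms and a carbon-carbon bond breaks; the class of this step holds steps that start from one molecule, taken from two public data sets and computed anew, that share one pattern of such changes with it. The class takes in which changing bonds share an atom and leaves out all else in a structure; in size the members go up to 10 non-hydrogen atoms.

What are you looking at on the left? The reactant is a three-membered ring of two carbons and one nitrogen. The nitrogen carries a hydrogen. One ring carbon carries two methyl groups. The other ring carbon is C4: it is bonded to the ring nitrogen and to the dimethyl carbon, and it carries a hydrogen and a cyano group. Where is the carbon-carbon bond that has to break? It is the link from C4 to C9, the carbon of that cyano group. N8 is the terminal atom of the group, joined to C9 by a triple bond and to nothing else, and neither atom has a formal charge. Which atom do the two changing bonds share? They share C4. And the right-hand side? C4-C9 breaks and C4-N8 forms, which gives C4 an isocyano group, attached through N8. N8 now bears a formal positive charge, and C9, now the terminal atom, bears a formal negative charge.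

In this class one molecule passes through the saddle point; level, geometries and harmonic frequencies: B3LYP-D3(BJ)/def2-SVP, gas phase; both barriers count from the minimum at the reactant end of the path. A barrier with zero-point energy is the electronic barrier plus the change in the energy that vibrations retain at absolute zero. This step's barrier: 61.6 kcal/mol in electronic energy, 59.6 kcal/mol with zero-point energy; the correction is -2.0 kcal/mol. Among 250 steps of this class the correction runs from -3.1 kcal/mol to -1.7 kcal/mol in four cases of five, with -2.1 kcal/mol as its median; the step told here lies inside that range. To estimate a further step of this class, take 2.1 kcal/mol off its electronic barrier and expect to be within 1.0 kcal/mol, as for at least four in five counted steps. Here: 61.6 kcal/mol less 2.1 kcal/mol leaves 59.5 kcal/mol, against 59.6 kcal/mol computed: 0.1 kcal/mol apart, inside the margin.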